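The question is how the step `C[C:6]1=[CH:7][CH2:11][CH2:4][CH:2]=[C:13]1c1ccccn1.[CH:9]#[CH:12]>>C[c:6]1[cH:7][cH:11][cH:4][cH:2][c:13]1-c1ccccn1.[CH2:9]=[CH2:12]` runs along its path, bond by bond, from the reactant end to the product end.

As drawn, from left to right, this step is a transfer of two hydrogens from a cyclohexadiene to an alkyne, drawn as one step.

At the reactant end the cyclohexadiene is a six-membered carbon ring. Its two double bonds are C6-C7 and C2-C13. C6 carries a methyl group and C13 carries a pyridine ring. C11 and C4 are the two saturated ring carbons, bonded to each other, with H11 on C11 and H4 on C4. In the alkyne, C9 and C12 are joined by a triple bond.

Comparing the two sides of the drawing, H11 ends up on C9 and H4 ends up on C12. So two bonds break, H11-C11 and C4-H4, and two form, H11-C9 and H4-C12. C9-C12, a triple bond on the left, is a double bond on the right. C11-C4, C11-C7, C4-C2 and C13-C6 are single bonds on the left and bonds of a benzene ring on the right.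

Unless something else is named, an energy here is an electronic energy at B3LYP-D3(BJ)/def2-SVP in the gas phase and a barrier is counted from the complex of the two partners. The bond orders are of Wiberg's kind, in the IAO basis. The path runs in one stage.

The atoms to watch are H11 and H4. Once 26% of the stretch of the path in which the bonds change lies behind, the electronic energy at B3LYP-D3(BJ)/def2-SVP in the gas phase has come to 22.8 kcal/mol above the complex of the two partners; H11-C9 measures 1.76 Å (bond order 0.10), H4-C12 measures 1.76 Å (0.10), H11-C11 measures 1.12 Å (0.83), C4-H4 measures 1.12 Å (0.83).

Where does the transition state lie? The transition state is reached at 50% of the stretch of the path in which the bonds change. The step has a barrier that comes to 29.7 kcal/mol in electronic energy above the complex of the two partners at B3LYP-D3(BJ)/def2-SVP in the gas phase. Beside it stands a barrier that comes to 38.6 kcal/mol in electronic energy above the complex of the two partners at ωB97M-V/def2-TZVP//B3LYP-D3(BJ)/def2-SVP in the gas phase.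

Which of the bonds H11-C9, H4-C12, H11-C11 and C4-H4 has come furthest at that saddle point? H11-C9, H4-C12, H11-C11 and C4-H4 are about equally far along at the transition state. Is the transition state early or late? Judged by how far the bond changes have come at the transition state, 34% on average (under 40% early, over 60% late), the transition state is early; the per cent of the stretch says where it lies on the way, which is another measure.

Do the two new bonds, H11-C9 and H4-C12, change together or one after the other? Along the path H4-C12 and H11-C9 change together. And the two breaking bonds, H11-C11 and C4-H4? Along the path H11-C11 and C4-H4 change together.

Beyond the transition state, H11 and H4 are again the atoms to read. Once 75% of the stretch of the path in which the bonds change lies behind, the electronic energy at B3LYP-D3(BJ)/def2-SVP in the gas phase has come to 3.8 kcal/mol below the complex of the two partners; H11-C9 measures 1.13 Å (bond order 0.80), H4-C12 measures 1.13 Å (0.81), H11-C11 measures 1.63 Å (0.14), C4-H4 measures 1.64 Å (0.13).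

At 75% of that stretch the path is not yet at its end: the energy there lies 50.7 kcal/mol above the minimum at the product end of the path. The calculation gives a reaction energy of -54.5 kcal/mol in electronic energy between the minima at the two ends of the path at B3LYP-D3(BJ)/def2-SVP in the gas phase.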